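The forecaster in this case saw the two structures, the bonds that change, the level and the medium, and it saw no number of the calculation. Nothing on the energy, on the geometry of the transition state or on the charges was open to it.

The step as drawn is `C/[N:7]=[CH:8]/[C:5](Cl)=[CH:2]\[O:6][C:4](C)=O>>C[N:7](/[CH:8]=[C:5](/Cl)[CH:2]=[O:6])[C:4](C)=O`. On the left, C4 bears a methyl group and a carbonyl oxygen and is bonded to O6. O6 stands on C2, C2 is double-bonded to C5, C5 bears the chlorine and is joined to C8, and C8 is double-bonded to N7, which bears a methyl group of its own. On the right, C4 stands on N7, and O6 is the aldehyde oxygen on C2. The chlorine stays on C5, and both methyl groups keep their places. Read from the drawings, N7-C4 forms and O6-C4 breaks. Along the chain, C2-O6 rises to a double bond, C8-C5 rises to a double bond, N7-C8 drops to a single bond and C5-C2 drops to a single bond. The step drawn here, read from left to right, is a 1,5-shift of an acyl group from oxygen to nitrogen.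

The forecaster reasoned that the imine nitrogen would be a respectable nucleophile and that C4 would be a good electrophile. It expected the chlorine on C5 and the developing aldehyde at C2 to help O6 depart. The forecaster pictured one transition state for the whole transfer, with the acyl carbon pyramidalised between N7 and O6. The forecaster argued that a formal charge separation would build on the way up, and it expected the barrier to carry that cost. The forecaster reasoned that an amide should lie below an ester, and it inferred that the transition state would not need to be far advanced. It judged that conjugation from the acetamide nitrogen into the new aldehyde would add to that driving force. It pictured N7-C4 as partly formed and O6-C4 as stretched but still substantial. It concluded that the transition state would be central.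

Energy comes first. The level is PBE0-D3(BJ)/def2-SVP//B3LYP-D3(BJ)/def2-SVP in the gas phase and the energies are given in free energy (low modes after Grimme, 1 atm), unless something else is named; a barrier is counted from the minimum at the reactant end of the path. For this step the calculation arrives at a 9.3 kcal/mol barrier in free energy (low modes after Grimme, 1 atm) above the minimum at the reactant end of the path at PBE0-D3(BJ)/def2-SVP//B3LYP-D3(BJ)/def2-SVP in the gas phase. The blind forecast of 28.0 kcal/mol for the barrier in free energy (low modes after Grimme, 1 atm) above the minimum at the reactant end of the path at PBE0-D3(BJ)/def2-SVP//B3LYP-D3(BJ)/def2-SVP in the gas phase came out 18.7 kcal/mol too high. The overall balance of the step is a reaction energy in free energy (low modes after Grimme, 1 atm) between the minima at the two ends of the path at PBE0-D3(BJ)/def2-SVP//B3LYP-D3(BJ)/def2-SVP in the gas phase that comes to -7.1 kcal/mol.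

Next come the two bonds of the transfer. On the nitrogen side the path ends at an N7-C4 distance of 1.41 Å at the product end of the path, and the optimised saddle point has an N7-C4 distance of 1.84 Å at the transition state. The forecast of 1.95 Å for N7-C4 came out 0.11 Å too long, which counts as a hit. On the oxygen side the distance runs from an O6-C4 distance of 1.39 Å at the reactant end of the path to an O6-C4 distance of 1.59 Å at the transition state. The forecast of 1.75 Å for O6-C4 came out 0.16 Å too long.

The remaining question is how the saddle point looks. By bond order is meant the Wiberg bond order in the IAO basis, by charge the IAO charge, at B3LYP-D3(BJ)/def2-SVP. The three atoms of the transfer come first, and the nitrogen goes from a charge of -0.26 e on N7 at the reactant end of the path to a charge of -0.17 e on N7 at the transition state. For the oxygen the pair of values is a charge of -0.32 e on O6 at the reactant end of the path and a charge of -0.36 e on O6 at the transition state. The acyl carbon, in turn, has a charge of 0.54 e on C4 at the reactant end of the path and a charge of 0.51 e on C4 at the transition state.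

In the bonding, the pair drawn as forming and breaking appears in the calculation as N7-C4 with a bond order of 0.46 and O6-C4 with a bond order of 0.63. Along the chain stand C8-C5 with a bond order of 1.21 and C2-O6 with a bond order of 1.28. The two remaining chain bonds stand as N7-C8 with a bond order of 1.65 and C5-C2 with a bond order of 1.50. As a share of the whole path, N7-C4 has made 43% of its change in bond order, and O6-C4 has made 35% of its change in bond order. On average the two forming and breaking bonds stand at 39% of their change in bond order. The blind forecast that the transition state would be central does not hold: the transition state is early.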